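Study notes on one pair of reactions. The 3-cyanophenyl member: `C/[C:3](c1cccc(C#N)c1)=[S+:5]\[O-:1].FC(F)(F)[C:7]#[CH:2]>>C[C@@:3]1(c2cccc(C#N)c2)[S:5][O:1][C:7](C(F)(F)F)=[CH:2]1`. The 1,3-dioxolan-2-yl member: `C/[C:3](C1OCCO1)=[S+:5]\[O-:1].FC(F)(F)[C:7]#[CH:2]>>C[C@@:3]1(C2OCCO2)[S:5][O:1][C:7](C(F)(F)F)=[CH:2]1`. The two reactions shown share their class: either one, taken from left to right as drawn, is a 1,3-dipolar cycloaddition of a sulfine (a thiocarbonyl oxide) to an alkyne.

One group is swapped between the two structures: C3 carries a 3-cyanophenyl group in the 3-cyanophenyl member and a 1,3-dioxolan-2-yl group in the 1,3-dioxolan-2-yl member. The left-hand side of each member has two separate molecules. One is the sulfine, with C3 doubly bonded to S5, a formal positive charge on S5, a formal negative charge on O1, and a methyl group beside the varied group on C3. The other is the alkyne, with C2 triply bonded to C7, hydrogen on C2 and a trifluoromethyl group on C7. The right-hand side of each member has one uncharged molecule built on a ring of five atoms: C3, S5, O1, C7 and C2, joined in that sequence and back to C3. Two new bonds, C3-C2 and O1-C7, close that ring. No drawn bond is gone outright. C3-S5 drops to a single bond. C2-C7 is triple on the left and double on the right. The formal charges on S5 and O1 are gone. On the left, the varied group sits directly on C3, an atom whose bonds change and an end of the double bond to S5. On the right, it sits directly on C3 as well, now a ring atom bonded to S5 and C2. The cyano group of the 3-cyanophenyl member stands further off, on the phenyl ring.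

The four reaction energies are electronic energies, computed for the gas phase; right-hand side less left-hand side, taken between the separate, relaxed molecules of the two sides: that is either member's reaction energy; a difference of 1.0 kcal/mol or less is too close to call; above that, the lower reaction energy is the more negative or less positive one; at neither level is a structure relaxed again: reactants and products stand as optimised at B3LYP-D3(BJ)/def2-SVP.

At B3LYP/def2-SVP, -53.9 kcal/mol is computed as the reaction energy of the 3-cyanophenyl member, -61.4 kcal/mol as that of the 1,3-dioxolan-2-yl member; the two differ by 7.5 kcal/mol, with the 1,3-dioxolan-2-yl member the lower.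

For the reaction energy at B3LYP-D3(BJ)/def2-SVP the calculation returns -61.3 kcal/mol for the 3-cyanophenyl member and -68.2 kcal/mol for the 1,3-dioxolan-2-yl member, so that the 1,3-dioxolan-2-yl member lies 6.9 kcal/mol lower.

Run the 1,3-dioxolan-2-yl member's reaction forwards and the 3-cyanophenyl member's backwards, on paper: the energy of that exchange is the 1,3-dioxolan-2-yl member's reaction energy less the 3-cyanophenyl member's.

On going from B3LYP/def2-SVP to B3LYP-D3(BJ)/def2-SVP the reaction energy of the 3-cyanophenyl member shifts by -7.4 kcal/mol, the one of the 1,3-dioxolan-2-yl member by -6.8 kcal/mol: the difference goes from -7.5 kcal/mol to -6.9 kcal/mol, a change of 0.6 kcal/mol.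

For this class the count runs over 566 pairs, which draw on 461 reactions: by size, reaction energies shift by 8.4 kcal/mol in the median and differences change by 0.7 kcal/mol; eight in ten differences change by no more than 1.3 kcal/mol; a lower member can be named at B3LYP/def2-SVP in 429 pairs: at B3LYP-D3(BJ)/def2-SVP the same member is lower in 390, the other in 1, and the call is too close in 38; this pair was itself counted.

Looking ahead to the next pair of this class, carry the difference at B3LYP/def2-SVP over unchanged; eight times out of ten the difference at B3LYP-D3(BJ)/def2-SVP lies within 1.3 kcal/mol of that; the lower member stays the lower in 390 of 429 pairs that can be ranked; for a single reaction energy the median shift is 8.4 kcal/mol, two times the difference's 0.7 kcal/mol or more; the counts compare one setting with the other and give no verdict on either level.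

Held against that rule, this pair's difference changes by 0.6 kcal/mol, within the rule's 1.3 kcal/mol; and the 1,3-dioxolan-2-yl member keeps the lower reaction energy from B3LYP/def2-SVP to B3LYP-D3(BJ)/def2-SVP.

How often such an estimate holds was counted on some computed cases of the class; for further cases it may hold less often.

A basis as small as def2-SVP describes oxidised sulfur poorly. The reaction energies are better taken from ωB97M-V/def2-TZVP, which on the same geometries gives -52.2 kcal/mol for the 3-cyanophenyl member and -56.9 kcal/mol for the 1,3-dioxolan-2-yl member.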